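`C[C:5]1=[CH:7][CH:6]=[C:1](c2cccnc2)[CH2:3][S:10](=O)(=O)[CH2:8]1`

Two bonds have to be broken, C3-S10 and C8-S10, and no bond has to be made between atoms that stand apart in the reactant. As drawn, the step reads `C[C:5]1=[CH:7][CH:6]=[C:1](c2cccnc2)[CH2:3][S:10](=O)(=O)[CH2:8]1>>C[C:5](/[CH:7]=[CH:6]\[C:1](c1cccnc1)=[CH2:3])=[CH2:8].O=[S:10]=O`.

The reactant is a seven-membered ring. Going round it from the sulfur, the atoms are S10, C3, C1, C6, C7, C5 and C8, and C8 is joined to S10 again. S10 carries its two oxygens, C1 carries the pyridine ring and C5 carries the methyl group. C3 and C8 are methylene carbons, one on each side of S10. The ring has two carbon-carbon double bonds, C5-C7 and C1-C6. The open chain on the right of the arrow has three. C1-C3, C6-C7 and C5-C8 each rises to a double bond, and C1-C6 and C5-C7 each drops to a single bond. S10 leaves with both its oxygens as a molecule of its own. As drawn, from left to right, this step is a cheletropic loss of sulfur dioxide from a 2,7-dihydrothiepine 1,1-dioxide to a hexa-1,3,5-triene whose middle double bond is cis along the chain.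

The drawing leaves open how these changes share out along the path and where the energy peaks. What follows is electronic energy at B3LYP-D3(BJ)/def2-SVP in the gas phase wherever nothing else is named, with each barrier counted from the minimum at the reactant end of the path. The bond orders are of Wiberg's kind, in the IAO basis.

The atoms to look at are C3 and C8, each held to S10: at 25% of the stretch of the path in which the bonds change the electronic energy at B3LYP-D3(BJ)/def2-SVP in the gas phase is 14.2 kcal/mol above the minimum at the reactant end of the path, with C3-S10 at 2.22 Å (bond order 0.48), C8-S10 at 1.89 Å (0.68).

Do the two sulfur bonds break together or one after the other? Along the path C8-S10 lags behind C3-S10. How far do the changes at the two bonds stand apart along the way? C3-S10 is half changed at 36% of the stretch of the path in which the bonds change, and C8-S10 is half changed at 54% of that stretch.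

Where does the transition state lie? The transition state comes at 52% of that stretch. Which of the two bonds has come further there? At the transition state, C8-S10 is less advanced than C3-S10. How far have the bond changes come overall at that point? Judged by how far the bond changes have come at the transition state, 60% on average (under 40% early, over 60% late), the transition state is central; the per cent of the stretch says where it lies on the way, which is another measure.

How high is that transition state? The calculation puts it at a 20.2 kcal/mol barrier in electronic energy above the minimum at the reactant end of the path at B3LYP-D3(BJ)/def2-SVP in the gas phase. Beside that stands a 36.8 kcal/mol barrier in electronic energy above the minimum at the reactant end of the path at ωB97M-V/def2-TZVP//B3LYP-D3(BJ)/def2-SVP in the gas phase.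

On the other side of the transition state, the atoms to look at are again C3, C8 and S10: at 75% of the stretch of the path in which the bonds change the electronic energy at B3LYP-D3(BJ)/def2-SVP in the gas phase is 17.0 kcal/mol above the minimum at the reactant end of the path, with C3-S10 at 2.75 Å (bond order 0.07), C8-S10 at 2.46 Å (0.19). The point at 75% of that stretch is not the path's end: its energy stands 5.8 kcal/mol above the minimum at the product end of the path. For the whole step, the calculation finds a reaction energy in electronic energy between the minima at the two ends of the path at B3LYP-D3(BJ)/def2-SVP in the gas phase that comes to 11.2 kcal/mol. With the geometries unchanged, a better level, ωB97M-V/def2-TZVP, gives this step a reaction energy of +21.1 kcal/mol.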